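In `C[C:3](=[CH2:6])[C:9](F)=[CH2:4].N#Cc1cccc([CH:5]=[O:8])c1>>C[C:3]1=[C:9](F)[CH2:4][O:8][C@@H:5](c2cccc(C#N)c2)[CH2:6]1`, the methylene end C6 is bonded to C3, which bears a methyl group, and the methylene end C4 is bonded to C9, which bears a fluorine atom. The aldehyde carbon C5 carries a benzene ring with a cyano group in the meta position, and O8 is its carbonyl oxygen. The step drawn here, read from left to right, is a hetero-Diels-Alder reaction of a diene with a heterodienophile. C6-C5 and C4-O8 form, which closes a six-membered ring holding O8. C5-O8 drops to a single bond; C6-C3 drops to a single bond; C9-C4 drops to a single bond; C3-C9 rises to a double bond.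

The forecaster reasoned that an aldehyde carbonyl without a Lewis acid would be a poor dienophile. The forecaster thought the meta cyano group would pull density from C5 and would help C6 attack C5. The fluorine on C9 was thought to neither activate nor deactivate the diene strongly. The methyl group on C3 was expected to give a slight push. The forecaster judged the diene only modestly nucleophilic, so the thermal barrier should lie well above that of an activated all-carbon cycloaddition. The forecaster reasoned that two pi bonds would be traded for two sigma bonds. The forecaster expected the strong carbon-oxygen double bond and the lost aryl conjugation to cost some exothermicity against an all-carbon cycloaddition. The forecaster expected ring formation to be clearly downhill in electronic energy all the same.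

What follows is electronic energy at ωB97M-V/def2-TZVP on geometries from B3LYP-D3(BJ)/def2-SVP in the gas phase, with each barrier counted from the separated molecules, wherever nothing else is named. In the calculation, the endo saddle point, with its ring of six reacting atoms, carries a 25.2 kcal/mol barrier at ωB97M-V/def2-TZVP//B3LYP-D3(BJ)/def2-SVP in the gas phase, in electronic energy, above the separated molecules. The blind forecast of 27.0 kcal/mol for the barrier in electronic energy above the separated molecules at ωB97M-V/def2-TZVP//B3LYP-D3(BJ)/def2-SVP in the gas phase turned out 1.8 kcal/mol too high, which counts as a hit.

Zero-point energy is the energy a molecule keeps in its vibrations even at absolute zero. This term leads to a 26.4 kcal/mol barrier at ωB97M-V/def2-TZVP//B3LYP-D3(BJ)/def2-SVP in the gas phase, in electronic energy with zero-point energy, above the separated molecules. The next kind of energy brings a 25.8 kcal/mol barrier at ωB97M-V/def2-TZVP//B3LYP-D3(BJ)/def2-SVP in the gas phase, in enthalpy, above the separated molecules. Passing on to free energy yields a 39.3 kcal/mol barrier at ωB97M-V/def2-TZVP//B3LYP-D3(BJ)/def2-SVP in the gas phase, in free energy (harmonic, 1 atm), above the separated molecules. The treatment of the low modes leads to a 40.5 kcal/mol barrier at ωB97M-V/def2-TZVP//B3LYP-D3(BJ)/def2-SVP in the gas phase, in free energy (low modes after Grimme, 1 atm), above the separated molecules. A change of standard state brings a 37.4 kcal/mol barrier at ωB97M-V/def2-TZVP//B3LYP-D3(BJ)/def2-SVP in the gas phase, in free energy (harmonic, 1 M), above the separated molecules. With the low modes treated as well, that state yields a 38.6 kcal/mol barrier at ωB97M-V/def2-TZVP//B3LYP-D3(BJ)/def2-SVP in the gas phase, in free energy (low modes after Grimme, 1 M), above the separated molecules.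

The geometries now stay fixed while the level of theory changes: the barrier in electronic energy above the separated molecules in the gas phase, always with the saddle point and the minima on both sides as optimised at B3LYP-D3(BJ)/def2-SVP, comes to 19.5 kcal/mol at B3LYP-D3(BJ)/def2-SVP, 17.1 kcal/mol at PBE0-D3(BJ)/def2-SVP, 24.4 kcal/mol at ωB97X-D/6-311+G(d,p) and 25.2 kcal/mol at ωB97M-V/def2-TZVP. From B3LYP-D3(BJ)/def2-SVP to PBE0-D3(BJ)/def2-SVP//B3LYP-D3(BJ)/def2-SVP the barrier, counted from the separated molecules, falls by 2.4 kcal/mol; both barriers are in electronic energy in the gas phase. From B3LYP-D3(BJ)/def2-SVP to ωB97X-D/6-311+G(d,p)//B3LYP-D3(BJ)/def2-SVP the barrier, counted from the separated molecules, rises by 4.9 kcal/mol; both barriers are in electronic energy in the gas phase.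

Solvent models come last. For acetonitrile, going from the gas phase to a conductor-like polarizable continuum model of acetonitrile at B3LYP-D3(BJ)/def2-SVP, in electronic energy, moves the barrier, counted from the separated molecules, by 0.9 kcal/mol: the two values count as about the same. For the second model of that solvent, going from the gas phase to the SMD (solvation model based on density) continuum model of acetonitrile at B3LYP-D3(BJ)/def2-SVP, in electronic energy, moves the barrier, counted from the separated molecules, by 0.5 kcal/mol: the two values count as about the same. For toluene, going from the gas phase to a conductor-like polarizable continuum model of toluene at B3LYP-D3(BJ)/def2-SVP, in electronic energy, moves the barrier, counted from the separated molecules, by 0.5 kcal/mol: the two values count as about the same. The second model of toluene completes the set: going from the gas phase to the SMD (solvation model based on density) continuum model of toluene at B3LYP-D3(BJ)/def2-SVP, in electronic energy, moves the barrier, counted from the separated molecules, by 0.6 kcal/mol: the two values count as about the same.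

The step leads to `CC1=C(F)CO[C@@H](c2cccc(C#N)c2)C1`. The path has a -17.3 kcal/mol reaction energy at B3LYP-D3(BJ)/def2-SVP in the gas phase, in electronic energy, between the minima at the two ends of the path. The calculation reaches a -19.7 kcal/mol reaction energy at ωB97M-V/def2-TZVP//B3LYP-D3(BJ)/def2-SVP in the gas phase, in electronic energy, between the minima at the two ends of the path. The step also has a -24.7 kcal/mol reaction energy at ωB97M-V/def2-TZVP//B3LYP-D3(BJ)/def2-SVP in the gas phase, in electronic energy, between the separate, relaxed molecules of the two sides. The blind forecast of -20.0 kcal/mol for the reaction energy in electronic energy between the separate, relaxed molecules of the two sides at ωB97M-V/def2-TZVP//B3LYP-D3(BJ)/def2-SVP in the gas phase turned out 4.7 kcal/mol too high.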